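The question is which bonds change in `CC(=O)O/[CH:7]=[CH:6]/[C:9](C)=[CH2:4].N#C[C:8]#[CH:2]>>CC(=O)O[C@H:7]1[CH:6]=[C:9](C)[CH2:4][C:8](C#N)=[CH:2]1`, and what barrier this step has.

In `[CH2:4]=[C:9](C)/[CH:6]=[CH:7]/OC(C)=O`, a chain of four carbons, C7, C6, C9 and C4, holds two double bonds, C7-C6 and C9-C4, joined through the single bond C6-C9. C7, at one end of the chain, carries an acetoxy group through its oxygen, along with one hydrogen. C6 carries one hydrogen. C9 carries a methyl group, and C4, at the other end, is a methylene end with two hydrogens. In `[CH:2]#[C:8]C#N`, C8 and C2 are joined by a triple bond: C8 carries the cyano group and C2 carries one hydrogen.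

As drawn, from left to right, this step is a Diels-Alder reaction with an alkyne as the dienophile.

C4-C8 forms and C7-C2 forms, giving two new carbon-carbon single bonds. The methylene end of the diene is joined to the carbon with the cyano group, and the carbon with the acetoxy group is joined to the hydrogen-bearing carbon of the alkyne. At the saddle point the reacting atoms form a ring of six atoms. Within the diene, C4-C9 drops to a single bond, C6-C7 drops to a single bond, and C9-C6 rises to a double bond. Within the alkyne, C8-C2 drops to a double bond. The acetoxy, methyl and cyano groups keep all their own bonds.

The product `CC(=O)O[C@H:7]1[CH:6]=[C:9](C)[CH2:4][C:8](C#N)=[CH:2]1` has a new ring of six carbons with two double bonds, and C7 is now a saturated ring carbon and a stereocentre as drawn, bearing the acetoxy group and one hydrogen.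

The geometries come from B3LYP-D3(BJ)/def2-SVP; the barriers, electronic energies in the gas phase, count from the separated molecules.

This step's barrier is 13.7 kcal/mol at B3LYP-D3(BJ)/def2-SVP and 19.3 kcal/mol at ωB97M-V/def2-TZVP: it moves by +5.6 kcal/mol.

That move has a median of +5.5 kcal/mol in its class (78 steps computed alike) and runs from +3.9 kcal/mol to +7.8 kcal/mol in eight of ten: this step lies inside that span.

For a next step of this class computed alike: add the class's median to the barrier at B3LYP-D3(BJ)/def2-SVP and allow for 2.3 kcal/mol: in eight of ten or more of these steps the sum lay that near the barrier at ωB97M-V/def2-TZVP.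

For this step too the sum came within the allowance: 19.2 kcal/mol, 0.1 kcal/mol from its barrier at ωB97M-V/def2-TZVP; without the median added the miss is 5.6 kcal/mol; this step is itself among the 78 steps counted.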